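`Cc1ccc(C[S@H+:7][SiH2-:1])cc1`

Si1-H7 has to form and S7-H7 has to break: those are the two bonds to keep your eye on in this step, `Cc1ccc(C[S@H+:7][SiH2-:1])cc1>>Cc1ccc(C[S:7][SiH3:1])cc1`. The step drawn here, read from left to right, is a shift of a hydrogen from sulfur to silicon in the Lewis adduct of a silylene with a single thiol molecule, the second half of the insertion into the S-H bond, computed in the gas phase.

Let us read the left side together. S7 carries a formal plus charge and holds three neighbours: H7, Si1 and a methylene carbon. That methylene carbon leads to a benzene ring with a methyl group in the para position. Si1 carries a formal minus charge and has two hydrogens of its own besides its link to S7.

Now the right side. Both formal charges are gone there: S7 is neutral with two neighbours, Si1 and the methylene carbon, and Si1 is neutral with three hydrogens, the former H7 among them. Count the bonds at Si1 and you get three on the left and four on the right. At S7 you count three on the left and two on the right. Si1 and S7 stay joined on both sides of the arrow, so H7 passes between two neighbouring atoms. The ring and its methyl group stand the same on both sides. That leaves you one atom to follow, H7, on its way from S7 to Si1.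

You need two conventions for that. Here the level is B3LYP-D3(BJ)/def2-SVP in the gas phase, energies are told in electronic energy and a barrier is measured from the minimum at the reactant end of the path, save where something else is named. And by bond order is meant the Wiberg bond order in the IAO basis, by charge the IAO charge. Along the path the bonds change in one stage.

Turn to the two bonds at H7, S7-H7 and Si1-H7: the point at 9% of the stretch of the path in which the bonds change has an electronic energy at B3LYP-D3(BJ)/def2-SVP in the gas phase of 10.2 kcal/mol above the minimum at the reactant end of the path, with 2.20 Å for Si1-H7 (bond order 0.08), 1.37 Å for S7-H7 (0.88).

Where does the transition state lie? The transition state lies at 60% of the stretch of the path in which the bonds change. And how far have the two bonds come there, counted in bond order? At the transition state the two forming and breaking bonds stand, on average, at 58% of their change in bond order; under 40% counts as early and over 60% as late, so it is central; the per cent of the stretch measures something else, the place on the way.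

How high is that transition state? The calculation gives a 14.7 kcal/mol barrier at B3LYP-D3(BJ)/def2-SVP in the gas phase, in electronic energy, above the minimum at the reactant end of the path. Beside it stands an 18.6 kcal/mol barrier at ωB97M-V/def2-TZVP//B3LYP-D3(BJ)/def2-SVP in the gas phase, in electronic energy, above the minimum at the reactant end of the path.

Carry on along the path with H7 on its way to Si1. Then look again at S7-H7 and Si1-H7: the point at 92% of the stretch of the path in which the bonds change has an electronic energy at B3LYP-D3(BJ)/def2-SVP in the gas phase of 9.2 kcal/mol above the minimum at the reactant end of the path, with 1.51 Å for Si1-H7 (bond order 0.84), 1.98 Å for S7-H7 (0.13).

At 92% of that stretch the path is not yet at its end: the energy there lies 54.0 kcal/mol above the minimum at the product end of the path. The step comes out with a -44.8 kcal/mol reaction energy at B3LYP-D3(BJ)/def2-SVP in the gas phase, in electronic energy, between the minima at the two ends of the path.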